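`FC(F)[CH2:3][OH:5].COC[C:4](C)=[O:9]>>FC(F)[CH:3]=[O:5].COC[C@H:4](C)[OH:9]`

`Fc1cccc([CH2:3][OH:5])c1.COC[C:4](C)=[O:9]>>Fc1cccc([CH:3]=[O:5])c1.COC[C@H:4](C)[OH:9]`

Read from left to right, both reactions drawn here are of one class: each is an uncatalysed transfer of two hydrogens from an alcohol to a carbonyl group.

One group is changed between the two structures, and it sits on C3 of the alcohol: the difluoromethyl member has a difluoromethyl group there, the 3-fluorophenyl member a 3-fluorophenyl group. In both members, C3 also bears O5, H3 and a second, unnamed hydrogen, and O5 bears H5. Each alcohol is therefore primary. The changed group is bonded directly to C3, so it stands on a reacting atom, one that loses its bond to H3. In the difluoromethyl member, the carbon attached to C3 carries both fluorines. In the 3-fluorophenyl member, the ring carbon attached to C3 carries none, and the single fluorine stands meta to it on the six-membered ring.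

The partner is methoxyacetone in both members. It is a ketone with C4 as the carbonyl carbon and O9 as the carbonyl oxygen, and C4 carries a methyl group and a methoxymethyl group.

Two bonds form and two break. H3-C4 forms and C3-H3 breaks, while H5-O9 forms and O5-H5 breaks. C3-O5 rises to a double bond, and C4-O9 drops to a single bond.

The difluoromethyl member gives difluoroacetaldehyde, and the 3-fluorophenyl member gives the aldehyde bearing the 3-fluorophenyl group. Both give the same secondary alcohol, drawn as a single enantiomer with its stereocentre at C4, which now bears the former H3 and the O9-H5 hydroxyl group.

Either member's barrier starts from the separated molecules; every barrier below is an electronic energy at B3LYP-D3(BJ)/def2-SVP; the energies in both media rest on the geometries optimised in the gas phase; gaps of 1.0 kcal/mol or less are left uncalled. In the gas phase, the difluoromethyl member has a barrier of 22.0 kcal/mol and the 3-fluorophenyl member one of 15.1 kcal/mol; the 3-fluorophenyl member's is the lower by 6.9 kcal/mol. The difluoromethyl member comes to a barrier of 25.0 kcal/mol in a conductor-like polarizable continuum model of acetonitrile, the 3-fluorophenyl member to one of 18.2 kcal/mol, a gap of 6.8 kcal/mol with the 3-fluorophenyl member as the lower. The change from the gas phase to the conductor-like model of acetonitrile moves the difluoromethyl member's barrier by +3.0 kcal/mol and the 3-fluorophenyl member's by +3.1 kcal/mol; the gap between the two, counted as the 3-fluorophenyl member's barrier less the difluoromethyl member's, changes from -6.9 kcal/mol to -6.8 kcal/mol, by 0.1 kcal/mol. Over 271 counted pairs, made of 267 reactions of this class, the median size of a barrier's move is 2.4 kcal/mol, that of a gap's move 0.4 kcal/mol; 0.9 kcal/mol or less is the move of eight gaps in ten; of the 163 pairs with a called gap in the gas phase the order is the same in the conductor-like model of acetonitrile for 133, the other way round for none and too close to call for 30; the class's count takes in this pair too. When a further pair of the class is taken up, carry the gap over from the gas phase to the conductor-like model of acetonitrile unchanged and allow 0.9 kcal/mol, which covers eight cases of ten; against a gap's 0.4 kcal/mol, a barrier's own median move is 2.4 kcal/mol: twice as much or more; these numbers leave aside how near the continuum model comes to the truth. For this pair the gap's move is 0.1 kcal/mol: within the 0.9 kcal/mol that covers eight cases of ten; the pair's order holds: the 3-fluorophenyl member has the lower barrier in the gas phase and in the conductor-like model of acetonitrile.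

How often such an estimate holds was counted on some computed cases of the class; for further cases it may hold less often.

Outside that comparison, on the same geometries, the more reliable ωB97M-V/def2-TZVP gives gas-phase barriers of 32.8 kcal/mol for the difluoromethyl member and 25.1 kcal/mol for the 3-fluorophenyl member.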